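To the forecaster, the first thing to read would be the double bonds of the open chain. The step is drawn as `OC[C:2](CCC/[CH:1]=[CH:4]/[CH:7]=[CH2:5])=[CH2:8]>>OC[C@@:2]12CCC[C@H:1]1[CH:4]=[CH:7][CH2:5][CH2:8]2`. The step drawn here, read from left to right, is an intramolecular Diels-Alder reaction.

Read off the drawing, the chain has a conjugated pair of double bonds, one between C1 and C4 and one between C7 and C5. At its other end stands a terminal double bond between C2 and C8, and C2 also bears a hydroxymethyl group. Three methylene groups link C2 back to C1. Two new bonds form, C5-C8 and C1-C2. C7-C4 rises to a double bond, while C5-C7, C4-C1 and C8-C2 each drop to a single bond. The product has a five-membered ring fused to a six-membered ring, and C2 ends up bonded to four carbons.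

The forecaster reasoned that neither partner carried a group that would lower the barrier by polarization. The forecaster argued that the tether would help by keeping the two partners near each other. Building the new quaternary centre at C2 should cost something at the transition state. The forecaster judged the three-carbon tether a little short, and it thought the trans mode would have to twist that tether. The forecaster concluded that these costs would push the barrier up.

For the lengths, the forecaster expected the two forming bonds to be unequal. It reasoned that the tether would pull C1 and C2 close, while the quaternary character of C2 should keep that bond from getting very short. The outer bond C5-C8, between two terminal carbons, was expected to stay longer. The forecaster judged both distances to be short of a finished bond yet clear of the reactant separation, and it concluded that the transition state should lie centrally along the path.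

Now the computed path. The setting, unless another is named: electronic energy, PBE0-D3(BJ)/def2-TZVP//B3LYP-D3(BJ)/def2-SVP, the gas phase, with a barrier measured from the minimum at the reactant end of the path. For the climb to the saddle point, the calculation gives a barrier of 20.7 kcal/mol above the minimum at the reactant end of the path, in electronic energy at PBE0-D3(BJ)/def2-TZVP//B3LYP-D3(BJ)/def2-SVP in the gas phase. The blind forecast of 29.0 kcal/mol for the barrier in electronic energy above the minimum at the reactant end of the path at PBE0-D3(BJ)/def2-TZVP//B3LYP-D3(BJ)/def2-SVP in the gas phase came out 8.3 kcal/mol too high. Over the whole step, the calculation has a reaction energy that comes to -36.0 kcal/mol between the minima at the two ends of the path, in electronic energy at PBE0-D3(BJ)/def2-TZVP//B3LYP-D3(BJ)/def2-SVP in the gas phase.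

Next comes the geometry of the saddle point, starting with the bond inside the tether, where the optimised structure has a C1-C2 distance of 2.23 Å at the transition state. The forecast of 2.20 Å for C1-C2 came out 0.03 Å too short, which counts as a hit. The outer bond comes with a C5-C8 distance of 2.26 Å. The forecast of 2.35 Å for C5-C8 came out 0.09 Å too long, which counts as a hit. Side by side, C5-C8 at the transition state, 2.26 Å, and C1-C2, 2.23 Å, are about the same. For scale, the closed rings have a C5-C8 distance of 1.55 Å at the product end of the path and a C1-C2 distance of 1.55 Å.

Distances are one measure of how far the bonds have come, and bond orders are another. Charges are IAO charges and bond orders are Wiberg bond orders in the IAO basis, at B3LYP-D3(BJ)/def2-SVP. The two new bonds stand at a C5-C8 bond order of 0.38 at the transition state and a C1-C2 bond order of 0.33. Along the conjugated part of the chain, the same structure has a C7-C4 bond order of 1.37, a C5-C7 bond order of 1.51 and a C4-C1 bond order of 1.47. The terminal double bond at the other end of the chain shows a C8-C2 bond order of 1.49.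

Set against the whole change, C5-C8 has made 38% of its change in bond order, and C1-C2 has made 34% of its change in bond order. C5-C8 and C1-C2 are about equally far along at the transition state, with a synchronicity of 0.95 at the transition state. The path runs in one stage. On average the two forming bonds stand at 36% of their change in bond order at the transition state. The blind forecast that the transition state would be central does not hold: this is an early transition state.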